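`FC(F)[C@@:6]12O[C@@H:4]([CH:5]=[CH:7]1)[C:8](C(F)(F)F)=[C:2]2C(F)(F)F>>FC(F)[c:6]1o[cH:4][c:8](C(F)(F)F)[c:2]1C(F)(F)F.[CH:7]#[CH:5]`

`Fc1ccc([C@@:6]23O[C@@H:4]([CH:5]=[CH:7]2)[C:8](C(F)(F)F)=[C:2]3C(F)(F)F)cc1>>Fc1ccc(-[c:6]2o[cH:4][c:8](C(F)(F)F)[c:2]2C(F)(F)F)cc1.[CH:7]#[CH:5]`

As drawn, from left to right, either reaction is a retro-Diels-Alder loss of an alkyne from a 7-oxanorbornadiene to a furan.

One change between the two structures: the group on C6, which is difluoromethyl in the difluoromethyl member and a 4-fluorophenyl ring in the 4-fluorophenyl member. The rest of the two drawings is identical. Each reactant is a bicycle with C6 and C4 as bridgeheads. Three bridges link them: the ring oxygen on its own, C5 and C7 joined by a double bond, and C8 and C2 joined by a double bond. C4, C5 and C7 each carry a hydrogen; C2 and C8 each carry a trifluoromethyl group.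

The bonds, for both members: C6-C7 and C4-C5 break, and no bond forms between atoms that start apart. The rest is a change of order in bonds that stay. C5-C7 rises to a triple bond, C2-C8 drops to a single bond, and C6-C2 and C8-C4 each rise to a double bond.

Position of the varied group: directly on C6, a bridgehead and an atom that loses a bond. The other atom in that role, C4, bears a hydrogen.

Products: each member gives acetylene, made of C5 and C7, and a furan whose ring runs C6, oxygen, C4, C8, C2. The varied group stays on C6, next to the oxygen, and the trifluoromethyl groups stay on C2 and C8.

Electronic energy and the level B3LYP-D3(BJ)/def2-SVP apply to every barrier here; gaps of 1.0 kcal/mol or less are left uncalled; one set of geometries, from the gas phase, serves both media; both members' barriers are counted from the reactant at its lowest located minimum.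

In the gas phase the calculation gives 37.0 kcal/mol for the difluoromethyl member and 33.9 kcal/mol for the 4-fluorophenyl member; between the two lies a gap of 3.1 kcal/mol, the 4-fluorophenyl member being the lower.

For the difluoromethyl member the barrier in a conductor-like polarizable continuum model of toluene is 36.9 kcal/mol, for the 4-fluorophenyl member it is 34.0 kcal/mol, a gap of 2.9 kcal/mol with the 4-fluorophenyl member as the lower.

With the change of medium the difluoromethyl member's barrier moves by -0.1 kcal/mol and the 4-fluorophenyl member's by +0.1 kcal/mol; with its sign, as the 4-fluorophenyl member's barrier less the difluoromethyl member's, the gap reads -3.1 kcal/mol and then -2.9 kcal/mol: a move of 0.2 kcal/mol.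

Across 202 counted pairs of 157 reactions in this class, the same change of medium moves a barrier by 0.1 kcal/mol in the median and a pair's gap by 0.1 kcal/mol, sizes without sign; eight of ten gaps move by 0.2 kcal/mol or less; 95 of the pairs have a gap that is called in the gas phase: in the conductor-like model of toluene the order is kept in 93 of these, turned round in none and too close to call in 2; this pair is one of those counted.

Where a further pair of the class comes in, the gap in the gas phase stands for the gap in the conductor-like model of toluene, give or take 0.2 kcal/mol in eight cases of ten; a barrier's own median move, 0.1 kcal/mol, does not exceed a gap's 0.1 kcal/mol; what is counted is what the change of medium does to a pair's gap, not the error of the continuum model.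

The gap of this pair moves by 0.2 kcal/mol, which lies within the 0.2 kcal/mol that covers eight cases of ten; and the order stands: the lower barrier is the 4-fluorophenyl member's in the gas phase and in the conductor-like model of toluene.

How often such an estimate holds was counted on some computed cases of the class; for further cases it may hold less often.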